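A: The forecaster could see the structures, the bonds that change, the level and the medium, and it could see no number of the calculation. Here is the step as drawn: `CC[C:2](=[CH2:6])[CH2:8][O:3][C:7](OC)=[S:9]>>CC[C:2]([CH2:6][S:9][C:7](OC)=[O:3])=[CH2:8]`.

B: What can be read off that drawing?

A: The step drawn here, read from left to right, is a concerted [3,3] rearrangement of an O-allylic thiono compound to the S-allylic thiolo compound.

B: Then walk me through the atoms.

A: O3 stands between C7 and C8. C7 carries the methoxy group and a double bond to S9, while C2 carries the ethyl group and a double bond to C6. S9-C6 forms and O3-C8 breaks. C2-C6 drops to a single bond and C8-C2 rises to a double bond. On the other side of the ring, S9-C7 drops to a single bond and C7-O3 rises to a double bond. The atoms C6, C2, C8, O3, C7 and S9 make up the ring of six.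

B: What did the forecaster make of that exchange of bonds?

A: The forecaster reasoned that the step traded a carbon-sulfur double bond for a much stronger carbon-oxygen double bond. It reasoned that the exchange of single bonds would cost less than that gain. The step should then be strongly exothermic, and the forecaster inferred that the transition state would be early.

B: And the height of the barrier?

A: The forecaster reasoned that the methoxy group on C7 would lower the barrier by stabilising the partial positive charge developing at C7. It concluded with one figure for the barrier and one length for each of the two bonds.

B: What was the reasoning behind the lengths?

A: The forecaster pictured sulfur as a large, soft, polarisable nucleophile, so it expected the forming bond to be long at the transition state. The forecaster reasoned that an early transition state would leave the breaking carbon-oxygen bond stretched only in part.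

B: Let us go to the energies.

A: The level is ωB97M-V/def2-TZVP//B3LYP-D3(BJ)/def2-SVP in the gas phase and the energies are given in electronic energy, unless something else is named; a barrier is counted from the reactant at its lowest located minimum. Between the two sides, the calculation has a -15.7 kcal/mol reaction energy in electronic energy between the separate, relaxed molecules of the two sides at ωB97M-V/def2-TZVP//B3LYP-D3(BJ)/def2-SVP in the gas phase. For the climb, the computed value is a 32.9 kcal/mol barrier in electronic energy above the reactant at its lowest located minimum at ωB97M-V/def2-TZVP//B3LYP-D3(BJ)/def2-SVP in the gas phase. The blind forecast of 27.0 kcal/mol for the barrier in electronic energy above the reactant at its lowest located minimum at ωB97M-V/def2-TZVP//B3LYP-D3(BJ)/def2-SVP in the gas phase came out 5.9 kcal/mol too low.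

B: Now the carbon-oxygen bond that breaks.

A: The path starts with O3-C8 measuring 1.45 Å at the reactant end of the path, and the saddle point has O3-C8 measuring 1.94 Å at the transition state. The forecast of 1.95 Å for O3-C8 came out 0.01 Å too long, which counts as a hit.

B: And on the sulfur side?

A: The path ends with S9-C6 measuring 1.85 Å at the product end of the path, and the saddle point has S9-C6 measuring 2.64 Å at the transition state. The forecast of 2.65 Å for S9-C6 came out 0.01 Å too long, which counts as a hit.

B: What do the electrons do on the way there?

A: The bond orders are of Wiberg's kind, in the IAO basis and the charges are IAO charges, at B3LYP-D3(BJ)/def2-SVP. The oxygen atom goes from O3 with a charge of -0.30 e at the reactant end of the path to O3 with a charge of -0.41 e at the transition state. The sulfur atom goes from S9 with a charge of -0.22 e at the reactant end of the path to S9 with a charge of -0.22 e at the transition state.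

B: How far have the bonds of the ring come at the saddle point?

A: The two bonds that form and break stand at a bond order of 0.39 for O3-C8 and a bond order of 0.28 for S9-C6. Around the thiocarbonyl carbon, the optimised structure has a bond order of 1.42 for C7-O3 and a bond order of 1.34 for S9-C7. Along the allylic part it has a bond order of 1.34 for C8-C2 and a bond order of 1.55 for C2-C6.

B: And as a share of the whole way?

A: O3-C8 has covered 57% of the way to its product bond order, and S9-C6 has covered 28% of the way to its product bond order. The two forming and breaking bonds have made 42% of their change in bond order on average, with a synchronicity of 0.67 at the transition state. The blind forecast that the transition state would be early does not hold: the transition state is central.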